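Let us put the step on the board and read the groups off it: `[CH:8]#[N+:9][O-:3].C[CH:5]=[S:6]>>C[C@@H:5]1[O:3][N:9]=[CH:8][S:6]1`. Partner A is `[CH:8]#[N+:9][O-:3]`, which bears O3, C8 and N9, and partner B is `C[CH:5]=[S:6]`, which bears C5 and S6. In partner A, C8 carries a single hydrogen and is triply bonded to N9, which holds a formal positive charge; O3, with a formal negative charge, is the terminal atom at the other end. In partner B, C5 carries a methyl group and a hydrogen, and S6 is a terminal sulfur, doubly bonded to C5.

As drawn, from left to right, this step is a 1,3-dipolar cycloaddition of a nitrile oxide to a thiocarbonyl group.

Now we trace the atoms into the product, `C[C@@H:5]1[O:3][N:9]=[CH:8][S:6]1`. Two bonds form, C8-S6 and O3-C5. The product is a ring of five atoms, running C5, O3, N9, C8, S6 and back to C5. S6-C5 drops to a single bond, and C8-N9 is drawn triple on the left and double on the right. The product as drawn has formal charges on neither N9 nor O3. C5 now bears the methyl group, a hydrogen, O3 and S6.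

That leaves us with open questions. What do the two new bonds look like at the saddle point? Which way do electrons go? How high is the barrier, and where does the step end?

We go to the saddle point itself, a structure with a single imaginary frequency of 314i cm-1. How long are the two new bonds there? The optimised structure has 2.45 Å for C8-S6 and 2.35 Å for O3-C5 at the transition state. For scale, we set beside them a C8-S6 distance of 1.76 Å at the product end of the path and an O3-C5 distance of 1.43 Å.

For progress we need a second measure. By bond order is meant the Wiberg bond order in the IAO basis, by charge the IAO charge, at B3LYP-D3(BJ)/def2-SVP. How far has each new bond come? In the calculation, C8-S6 has made 26% of its change in bond order at the transition state, and O3-C5 has made 21% of its change in bond order. On average the two forming bonds stand at 24% of their change in bond order, and the saddle point is early. And the bonds already present in the partners? At the saddle point we find a C8-N9 bond order of 2.20 at the transition state, an S6-C5 bond order of 1.66 and an N9-O3 bond order of 1.43. Do these changes come in separate stages along the path? Along the path the bonds change in one stage.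

Now the electrons. Of the two pairings of frontier orbitals, the gap from the HOMO of partner A to the LUMO of partner B at B3LYP-D3(BJ)/def2-SVP, 5.4 eV, is smaller than the gap from the HOMO of partner B to the LUMO of partner A at B3LYP-D3(BJ)/def2-SVP, 6.3 eV. How much charge has crossed between the partners? The computed structure has a net charge of 0.02 e on partner A at the transition state and a net charge of -0.02 e on partner B at the transition state.

How high is the barrier? What follows is electronic energy at ωB97M-V/def2-TZVP on geometries from B3LYP-D3(BJ)/def2-SVP in the gas phase wherever nothing else is named, with each barrier counted from the separated molecules. The climb comes out as a barrier of 5.0 kcal/mol in electronic energy above the separated molecules at ωB97M-V/def2-TZVP//B3LYP-D3(BJ)/def2-SVP in the gas phase. And where does the step end? The step closes with a reaction energy in electronic energy between the separate, relaxed molecules of the two sides at ωB97M-V/def2-TZVP//B3LYP-D3(BJ)/def2-SVP in the gas phase that comes to -48.6 kcal/mol.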